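Start with the groups on and next to the reacting atoms in this reaction: `C[C@:3]1([CH:1]=O)[CH:9]=[CH:4][CH:8]=[C:6]1C=O>>C[C:3]1=[CH:9][CH:4]=[CH:8][C@@:6]1(C=O)[CH:1]=O`. You are looking at a five-membered carbon ring. Which ring atom is saturated? It is C3, and beyond its two ring bonds it carries a methyl group and a formyl group, whose carbon is C1. What sits on the neighbouring atom? C6 carries a second formyl group and has no hydrogen, and it is a doubly bonded ring carbon. The other three ring atoms, C8, C4 and C9, each carry one hydrogen. As drawn, the ring's two double bonds are C6-C8 and C4-C9, with the single bond C8-C4 between them, and C3-C9 is a single bond.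

As drawn, from left to right, this step is a [1,5]-sigmatropic shift of an acyl group around a cyclopentadiene ring.

So which bonds change? The C1-C3 bond breaks, and the new bond C1-C6 forms. C1 keeps its oxygen and its hydrogen throughout, and the ring bond joining C3 and C6 stays in place. What happens to the rest of the ring? In the same step, C3-C9 rises to a double bond and C8-C4 rises to a double bond, while C6-C8 drops to a single bond and C4-C9 drops to a single bond. And what is new in the product, `C[C:3]1=[CH:9][CH:4]=[CH:8][C:6]1(C=O)[CH:1]=O`? C6 is now the saturated ring atom and bears both formyl groups, and C3 bears the methyl group alone.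

Gas phase, electronic energies, barriers from the reactant at its lowest located minimum; the geometries come from B3LYP-D3(BJ)/def2-SVP. This step's barrier is 16.4 kcal/mol at B3LYP-D3(BJ)/def2-SVP and 16.4 kcal/mol at B3LYP-D3(BJ)/def2-TZVP: it moves by 0.0 kcal/mol. For that change the class's median is +0.3 kcal/mol over 136 steps computed alike; eight of ten lie between -0.4 kcal/mol and +0.8 kcal/mol; this step lies inside that span. A small median move, +0.3 kcal/mol: what counts on a next step of this class computed alike is the allowance, 0.7 kcal/mol around the barrier at B3LYP-D3(BJ)/def2-SVP with the median added: it held in eight of ten or more of these steps. On this step itself 16.4 kcal/mol with the median added gives 16.7 kcal/mol, 0.3 kcal/mol from the 16.4 kcal/mol at B3LYP-D3(BJ)/def2-TZVP: within that allowance; with nothing added the two barriers lie 0.0 kcal/mol apart; this step is one of the 136 steps counted.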